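Notes on this step, for later. Start with what the forecaster had in front of it: the structures, the bonds that change, the level, the medium and the question asked, and none of the numbers of the calculation. Here is the step as drawn: `COC[NH2+:3][BH3-:5].C[C:6](c1ncco1)=[O:4]>>COC[NH:3][BH2:5].C[C@H:6](c1ncco1)[OH:4]`. The step drawn here, read from left to right, is a transfer of two hydrogens from an amine borane to a carbonyl group. Partner A is `[BH3-:5][NH2+:3]COC`, which bears H3, N3, B5 and H5, and partner B is `C[C:6](=[O:4])c1ncco1`, which bears O4 and C6.

Reading the drawing: in partner A, N3 carries H3, a second hydrogen and a methoxymethyl group, and it is bonded to B5. B5 carries H5 and two further hydrogens. Formally N3 is positive and B5 is negative. In partner B, C6 is double-bonded to O4 and also carries a methyl group and an oxazole ring. That ring has five atoms, among them one nitrogen and one oxygen. Two bonds form, H3-O4 and H5-C6, and two break, H3-N3 and B5-H5. On the right, the former H3 sits on O4, the former H5 sits on C6, and C6-O4 drops to a single bond.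

The forecaster expected the hydride on boron to move ahead of the proton on nitrogen. The forecaster reasoned that boron would release H5 readily once C6 became electrophilic enough, while N3 would give up H3 only as O4 turned alkoxide-like. The oxazole ring should withdraw electrons and make C6 more electrophilic than in an ordinary alkyl ketone. That should lower the barrier to hydride attack. The forecaster judged that the methoxymethyl group would make the proton on N3 somewhat more acidic and would slightly reduce hydride donation from boron, with a small net effect. The forecaster concluded that the barrier would lie somewhat below that of a simple ketone. The forecaster expected B5-H5 to be clearly stretched at the transition state, with H5 partway to C6. H3-N3 should still be nearly intact there because the proton transfer should lag. The forecaster concluded that a transition state with one transfer advanced and the other still near its start would sit centrally between reactant and product.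

Now the calculation. Here the level is ωB97M-V/def2-TZVP//B3LYP-D3(BJ)/def2-SVP in the gas phase, energies are told in electronic energy and a barrier is measured from the complex of the two partners, save where something else is named. The calculation gives a barrier of 18.8 kcal/mol above the complex of the two partners, in electronic energy at ωB97M-V/def2-TZVP//B3LYP-D3(BJ)/def2-SVP in the gas phase. The blind forecast of 21.0 kcal/mol for the barrier in electronic energy above the complex of the two partners at ωB97M-V/def2-TZVP//B3LYP-D3(BJ)/def2-SVP in the gas phase lies 2.2 kcal/mol over the calculated value. The step as a whole comes with a -12.9 kcal/mol reaction energy between the minima at the two ends of the path, in electronic energy at ωB97M-V/def2-TZVP//B3LYP-D3(BJ)/def2-SVP in the gas phase.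

Frontier orbitals next, with the partners taken each way round: the gap from the HOMO of partner B to the LUMO of partner A at B3LYP-D3(BJ)/def2-SVP, 7.7 eV, is larger than the gap from the HOMO of partner A to the LUMO of partner B at B3LYP-D3(BJ)/def2-SVP, 5.4 eV. The charges are IAO charges and the bond orders are of Wiberg's kind, in the IAO basis, at B3LYP-D3(BJ)/def2-SVP. Between the partners, partner A has given up 0.29 e of charge at the transition state, and partner B has taken up 0.29 e of charge at the transition state. Inside partner A, the boron end shows B5 with a charge of -0.36 e at the reactant end of the path and B5 with a charge of -0.16 e at the transition state. The hydrogen on boron shows H5 with a charge of -0.05 e at the reactant end of the path and H5 with a charge of 0.05 e at the transition state.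

On to the geometry. On the nitrogen side the path runs from an H3-N3 distance of 1.03 Å at the reactant end of the path to an H3-N3 distance of 1.17 Å at the transition state. The forecast of 1.10 Å for H3-N3 is 0.07 Å shorter than the calculated value and counts as a hit. The boron side has a B5-H5 distance of 1.23 Å at the reactant end of the path and a B5-H5 distance of 1.39 Å at the transition state. The forecast of 1.40 Å for B5-H5 is 0.01 Å longer than the calculated value and counts as a hit. The atoms receiving the hydrogens show an H3-O4 distance of 1.32 Å and an H5-C6 distance of 1.37 Å. The finished bonds end up at an H3-O4 distance of 0.97 Å at the product end of the path and an H5-C6 distance of 1.11 Å.

How far has each bond come? For the pair that breaks, the bond order of H3-N3 at the transition state, 0.56, is larger than that of B5-H5, 0.48. For the pair that forms, the bond order of H3-O4 at the transition state, 0.32, is smaller than that of H5-C6, 0.44. Around H3, H3-O4 has covered 35% of the way to its product bond order at the transition state, while H3-N3 has covered 33% of the way to its product bond order. H3-O4 and H3-N3 are about equally far along at the transition state. Around H5, H5-C6 has covered 48% of the way to its product bond order at the transition state, while B5-H5 has covered 51% of the way to its product bond order. B5-H5 and H5-C6 are about equally far along at the transition state. Comparing the two bonds that break, B5-H5 is further along than H3-N3 at the transition state. Along the path the bonds change in one stage. On average the four forming and breaking bonds stand at 42% of their change in bond order at the transition state, and the calculation adds a synchronicity of 0.88 at the transition state. The blind forecast that the transition state would be central holds: the transition state is central.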